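The forecaster thought first of the boron atom and of the allyl chain that carries it. The step as drawn is `CO[B:6](OC)[CH2:1]/[CH:4]=[CH:2]/c1ccccn1>>CO[B:6](OC)[C@H:2](c1ccccn1)[CH:4]=[CH2:1]`. As drawn, from left to right, this step is a 1,3-borotropic shift of an allylboron compound. In the reactant, boron bears two methoxy groups and stands on the methylene carbon C1. C1 is joined to C4, C4 is joined by a double bond to C2, and C2 carries the pyridine ring. The pyridine is a six-membered ring, attached through the carbon next to its nitrogen. In the product, boron stands on C2, which keeps the ring, and C1 has become the terminal carbon of a vinyl group. The drawing asks for four changes in the same step: B6-C2 forms, B6-C1 breaks, C1-C4 rises to a double bond and C4-C2 drops to a single bond.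

The forecaster pictured one concerted migration across the allyl unit. It reasoned that the empty boron orbital would interact with the pi system and with the leaving bond at the same moment. The forecaster reasoned that the lone pairs of the two methoxy groups would donate into that empty orbital. It argued that this donation would lower the Lewis acidity behind the migration. The forecaster concluded that the donation would raise the barrier and make the shift slow. The forecaster turned next to the two ends of the path. It reasoned that the pyridine ring would conjugate with the C4-C2 double bond in the reactant. The product would trade this conjugation for an isolated terminal vinyl group. The forecaster concluded that the product would be somewhat less stable than the reactant. For the saddle point, the forecaster pictured boron roughly bridging C1 and C2. Both partial bonds should be considerably stretched from a normal bond between boron and carbon. The forecaster mistakenly inferred from the less stable product that the breaking B6-C1 bond should be a little shorter than the forming B6-C2 bond (by the Hammond postulate, a less stable product instead favours a later saddle point, with a longer breaking bond). The transition state as a whole should be central.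

Now to the energies. Unless something else is named, an energy here is an electronic energy at PBE0-D3(BJ)/def2-TZVP on geometries from B3LYP-D3(BJ)/def2-SVP in the gas phase, and a barrier is counted from the minimum at the reactant end of the path. For the change from reactant to product, the calculation returns a 9.5 kcal/mol reaction energy in electronic energy between the minima at the two ends of the path at PBE0-D3(BJ)/def2-TZVP//B3LYP-D3(BJ)/def2-SVP in the gas phase. Crossing the saddle point takes a barrier in electronic energy above the minimum at the reactant end of the path at PBE0-D3(BJ)/def2-TZVP//B3LYP-D3(BJ)/def2-SVP in the gas phase that comes to 37.0 kcal/mol. The blind forecast of 36.0 kcal/mol for the barrier in electronic energy above the minimum at the reactant end of the path at PBE0-D3(BJ)/def2-TZVP//B3LYP-D3(BJ)/def2-SVP in the gas phase came out 1.0 kcal/mol too low, which counts as a hit.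

The geometry comes next, starting with the bond that breaks. The reactant has a B6-C1 distance of 1.59 Å at the reactant end of the path. The optimised saddle point has a B6-C1 distance of 2.00 Å at the transition state. The forecast of 2.15 Å for B6-C1 came out 0.15 Å too long, which counts as a hit. The bond that forms stands in that same structure at a B6-C2 distance of 1.88 Å. The forecast of 2.25 Å for B6-C2 came out 0.37 Å too long. The product has a B6-C2 distance of 1.62 Å at the product end of the path. Side by side at the saddle point, B6-C1 at the transition state, 2.00 Å, is longer than B6-C2, 1.88 Å. The forecast that B6-C1 would be the shorter bond does not hold.

The electronic structure of the saddle point gives a further view of the migrating atom and its carbons. Bond orders are Wiberg bond orders in the IAO basis and charges are IAO charges, at B3LYP-D3(BJ)/def2-SVP. The two bonds to boron show a bond order of 0.47 for B6-C2 at the transition state and a bond order of 0.39 for B6-C1. The allyl frame shows a bond order of 1.38 for C1-C4 and a bond order of 1.18 for C4-C2. Boron carries 0.50 e on B6 at the reactant end of the path and 0.52 e on B6 at the transition state. The carbon that boron leaves carries -0.41 e on C1 at the reactant end of the path and -0.33 e on C1 at the transition state. The carbon that receives boron carries -0.17 e on C2 at the reactant end of the path and -0.25 e on C2 at the transition state.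

The last question is where the saddle point lies between the two ends of the path. B6-C2 has covered 52% of the way to its product bond order, and B6-C1 has covered 59% of the way to its product bond order. On average the two forming and breaking bonds stand at 56% of their change in bond order. The blind forecast that the transition state would be central holds: the saddle point is central.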